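Question: for the fragmentation `C[CH:8]1[C:1](=O)[NH:5]N[C:2]1=O>>C[CH:8]=[C:1]=O.O=[C:2]1N[NH:5]1`, say which bonds change, where the transition state lies on the path, in what sequence the bonds change, and how high the barrier is.

Start with the structure as drawn. The reactant `C[CH:8]1[C:1](=O)[NH:5]N[C:2]1=O` is a ring of five atoms. C8 carries a methyl group and a hydrogen, and it is bonded to the two carbonyl carbons C1 and C2. C1 is bonded on its other side to N5, a nitrogen that bears a hydrogen. N5 is bonded to a second nitrogen of the same kind, and that nitrogen is bonded to C2, which completes the ring. Each of C1 and C2 thus has a carbonyl oxygen, one nitrogen and C8 as its neighbours.

Now the products. In `C[CH:8]=[C:1]=O` C8 and C1 stay joined, and C1 keeps its oxygen. In `O=[C:2]1N[NH:5]1` C2, N5 and the other nitrogen make a ring of three atoms, with the carbonyl oxygen still on C2. The bond changes can be read from this. N5-C1 breaks. C8-C2 breaks. N5-C2 forms. C8-C1 rises to a double bond. The atoms that take part are C8, C1, N5 and C2, and at the transition state the reacting atoms form a ring of four atoms.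

Three things are open. Where on the path does the transition state lie? Do the two breaking bonds and the new bond change at once or in sequence? How high is the barrier?

Two conventions are needed for the answer. For the energies, barriers are counted from the minimum at the reactant end of the path; unless something else is named they are given in electronic energy, in the gas phase, at B3LYP-D3(BJ)/def2-SVP. For the bonds, the bond orders are of Wiberg's kind, in the IAO basis.

Follow the path from the reactant end to its top and look at the three bonds around N5 and C2 there. In the calculation, at 63% of the stretch of the path in which the bonds change the electronic energy at B3LYP-D3(BJ)/def2-SVP in the gas phase is 100.9 kcal/mol above the minimum at the reactant end of the path, with N5-C2 at 1.53 Å (bond order 0.74), C8-C2 at 1.86 Å (0.51), N5-C1 at 2.22 Å (0.18). This is the saddle point itself: the transition state comes at 63% of the stretch of the path in which the bonds change. On its position, judged by how far the bond changes have come, the transition state is late.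

How do the bonds stand relative to one another? The two bonds that C2 exchanges can be compared: along the path N5-C2 changes before C8-C2. The two breaking bonds can be compared as well: along the path N5-C1 changes before C8-C2. As for the form of the profile, the path has a single stage.

Next, look at the far end of the path, where the two fragments are to be recognised by their own bonds. The computed path shows that at 99% of the stretch of the path in which the bonds change the electronic energy at B3LYP-D3(BJ)/def2-SVP in the gas phase is 86.0 kcal/mol above the minimum at the reactant end of the path, with N5-C2 at 1.40 Å (bond order 0.97), C8-C2 at 2.44 Å (0.08), N5-C1 at 2.57 Å (0.02).

What remains is the height of the climb. The path's own top corresponds to a barrier of 100.9 kcal/mol in electronic energy above the minimum at the reactant end of the path at B3LYP-D3(BJ)/def2-SVP in the gas phase. An energy evaluation on the same geometries yields a barrier of 98.3 kcal/mol in electronic energy above the minimum at the reactant end of the path at ωB97M-V/def2-TZVP//B3LYP-D3(BJ)/def2-SVP in the gas phase.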